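In `O=[N+]([O-])c1ccc([C@@H:6]2[CH:5]=[CH:1][CH2:3][CH:9]=[CH:7]2)cc1>>O=[N+]([O-])c1ccc(-[c:6]2[cH:5][cH:1][cH:3][cH:9][cH:7]2)cc1.[H][H]`, one bond has to be made, H6-H3, and two have to be broken, H6-C6 and C3-H3. The step drawn here, read from left to right, is a loss of dihydrogen from a cyclohexa-1,4-diene to an arene.

The reactant is built on a six-membered carbon ring with two double bonds in it, C5-C1 and C9-C7. These two double bonds are kept apart by two saturated ring carbons, C6 and C3, which stand opposite each other in the ring. C3 is a methylene carbon: besides its ring neighbours C1 and C9, it bears H3 and a second hydrogen that has no part in the bond changes. C6 is the substituted end of the ring. Besides its ring neighbours C5 and C7, it bears H6 and a benzene ring, joined through a carbon-carbon single bond. That benzene ring carries a nitro group para to the bond to C6, and it is drawn the same on both sides of the arrow, as is the nitro group. C1, C5, C7 and C9 each bear one hydrogen on both sides as well.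

The two hydrogens that come off start on different carbons, H6 on C6 and H3 on C3, and they end up bonded to each other as a molecule of dihydrogen, the second product. New in the other product, a nitro-substituted biphenyl, is a second benzene ring made from the six carbons of the old ring. In it, C6-C5, C6-C7, C1-C3 and C3-C9 gain double-bond character, and C5-C1 and C9-C7 are now benzene ring bonds. C6 now bears the nitrophenyl group as its only substituent, and C3 bears one hydrogen.

The geometries come from B3LYP-D3(BJ)/def2-SVP; the barriers, electronic energies in the gas phase, count from the reactant at its lowest located minimum. From M06-2X/def2-TZVP to ωB97M-V/def2-TZVP this step's barrier goes from 49.3 kcal/mol to 48.9 kcal/mol: by -0.4 kcal/mol. Eight of ten of the 73 steps of its class computed alike show a move between -0.9 kcal/mol and -0.4 kcal/mol, with a median of -0.7 kcal/mol: this step lies at the upper edge of that span. For a next step of this class computed alike: add the class's median to the barrier at M06-2X/def2-TZVP and allow for 0.3 kcal/mol: in eight of ten or more of these steps the sum lay that near the barrier at ωB97M-V/def2-TZVP. For this step too the sum came within the allowance: 48.6 kcal/mol, 0.3 kcal/mol from its barrier at ωB97M-V/def2-TZVP; taken as it is, the barrier at M06-2X/def2-TZVP misses that at ωB97M-V/def2-TZVP by 0.4 kcal/mol; this step is one of the 73 steps counted.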